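How high is the barrier of the step `CC[N:1]=[N+:3]=[N-:6].CC(C)C[C:8]#[CH:4]>>CC[n:1]1[n:3][n:6][c:8](CC(C)C)[cH:4]1`, and how far does that number differ from level to level on one set of optimised structures?

Two bonds have to be made: N1-C4 and N6-C8. No drawn link has to break: N1-N3, N3-N6 and C4-C8 remain as links of the new ring. The azide chain runs from N1, which carries the ethyl group, through N3, with its formal positive charge, to N6, with its formal negative charge. The alkyne has the hydrogen on its end atom C4, and C8 carries the branched alkyl chain. N1 joins C4, and N6 joins C8. The product is a ring of five atoms, N1, N3, N6, C8 and C4, with the ethyl group on N1 and the branched alkyl chain on C8.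

As drawn, from left to right, this step is a 1,3-dipolar cycloaddition of an azide to an alkyne.

At the saddle point the reacting atoms form a ring of five atoms. That saddle point and the minima on both sides were optimised at B3LYP-D3(BJ)/def2-SVP, and ωB97M-V/def2-TZVP and ωB97X-D/def2-TZVP are single points on those geometries. What does each single point do to the barrier? How high is the barrier at each level? And what is the reaction energy at each?

Unless something else is named, barriers are counted from the separated molecules and given in electronic energy, in the gas phase, at B3LYP-D3(BJ)/def2-SVP. Take the two single points in turn. From B3LYP-D3(BJ)/def2-SVP to ωB97M-V/def2-TZVP//B3LYP-D3(BJ)/def2-SVP the barrier, counted from the separated molecules, rises by 5.5 kcal/mol; both barriers are in electronic energy in the gas phase. For the second single point, from B3LYP-D3(BJ)/def2-SVP to ωB97X-D/def2-TZVP//B3LYP-D3(BJ)/def2-SVP the barrier, counted from the separated molecules, rises by 7.7 kcal/mol; both barriers are in electronic energy in the gas phase.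

Now the barriers themselves. With the saddle point and the minima on both sides kept as optimised at B3LYP-D3(BJ)/def2-SVP, the barrier in electronic energy above the separated molecules in the gas phase comes to 14.6 kcal/mol at B3LYP-D3(BJ)/def2-SVP, 20.1 kcal/mol at ωB97M-V/def2-TZVP and 22.3 kcal/mol at ωB97X-D/def2-TZVP.

The reaction energy is the last question. The calculation arrives at a -74.7 kcal/mol reaction energy in electronic energy between the separate, relaxed molecules of the two sides at B3LYP-D3(BJ)/def2-SVP in the gas phase. Beside it stands a -74.5 kcal/mol reaction energy in electronic energy between the separate, relaxed molecules of the two sides at ωB97M-V/def2-TZVP//B3LYP-D3(BJ)/def2-SVP in the gas phase, and beside that stands a -73.5 kcal/mol reaction energy in electronic energy between the separate, relaxed molecules of the two sides at ωB97X-D/def2-TZVP//B3LYP-D3(BJ)/def2-SVP in the gas phase.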